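`C[SiH:6](C)[C@@H:3]1[CH:5]=[CH:1][CH:4]=[C:9]1c1ccco1`

Si6-C9 to make, Si6-C3 to break, in `C[SiH:6](C)[C@@H:3]1[CH:5]=[CH:1][CH:4]=[C:9]1c1ccco1>>C[SiH:6](C)[C@:9]1(c2ccco2)[CH:3]=[CH:5][CH:1]=[CH:4]1`. The step drawn here, read from left to right, is a [1,5]-sigmatropic shift of a silyl group around a cyclopentadiene ring.

Reactant, for my own later reference: a five-membered carbon ring made of C3, C5, C1, C4 and C9. C3 is the one saturated ring atom. It bears a hydrogen and the dimethylsilyl group, attached through Si6, and Si6 itself carries two methyl groups and one hydrogen. The ring's two double bonds are C1-C5 and C9-C4, linked by the single bond between C1 and C4. C3 has C9 as its ring neighbour on one side and C5 on the other. C9 bears no hydrogen: its substituent is a furan ring, attached through the furan carbon next to the oxygen. C5, C1 and C4 each bear one hydrogen.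

Now the ring bonds. C3-C5 rises to a double bond, and so does C4-C1. C9-C4 drops to a single bond, and so does C1-C5. Silicon ends up on C9, the ring atom adjacent to its starting point, so the five carbons of the ring stay joined in the same order. Nothing changes at the furan ring, at the two methyl groups or at the hydrogen on Si6.

New in the product `C[SiH:6](C)[C:9]1(c2ccco2)[CH:3]=[CH:5][CH:1]=[CH:4]1`: C9 is the saturated ring atom, a quaternary centre bonded to C3, C4, Si6 and the furan carbon. C3 keeps its hydrogen and is a doubly bonded ring carbon.

Electronic energies in the gas phase, barriers from the reactant at its lowest located minimum; both levels on geometries from B3LYP-D3(BJ)/def2-SVP. -0.4 kcal/mol: by so much this step's barrier moves from B3LYP/def2-SVP, 17.9 kcal/mol, to B3LYP-D3(BJ)/def2-SVP, 17.5 kcal/mol. Its class, 212 steps computed alike, has a median of -0.4 kcal/mol for that change, with eight of ten from -1.1 kcal/mol to +0.4 kcal/mol: this step lies inside that span. Between B3LYP/def2-SVP and B3LYP-D3(BJ)/def2-SVP the class's median move is small, -0.4 kcal/mol: on a next step of this class computed alike it is the allowance that counts: 0.8 kcal/mol around the barrier at B3LYP/def2-SVP with the median added, as in eight of ten or more of these steps. For this step too the sum came within the allowance: 17.5 kcal/mol, 0.0 kcal/mol from its barrier at B3LYP-D3(BJ)/def2-SVP.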